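`[CH:8]#[N+:4][NH-:9].c1coc([C:2]#[CH:3])n1>>c1coc(-[c:2]2[cH:8][n:4][nH:9][cH:3]2)n1`

`[CH:8]#[N+:4][NH-:9].c1cc([C:2]#[CH:3])ccn1>>c1cc(-[c:2]2[cH:8][n:4][nH:9][cH:3]2)ccn1`

The two reactions drawn here belong to one class: read from left to right, each is a 1,3-dipolar cycloaddition of a nitrile imine to an alkyne.

Both the oxazol-2-yl member and the 4-pyridyl member start from one and the same nitrile imine, `[CH:8]#[N+:4][NH-:9]`: a chain of three atoms in which C8, bearing one hydrogen, is triply bonded to N4, and N4 is bonded to N9, which also bears one hydrogen. N4 carries the formal positive charge and N9 the formal negative one. The second molecule in each reaction is a terminal alkyne with the triple bond C2-C3; C3 bears a hydrogen and C2 bears a ring. Two bonds form, C8-C2 and N9-C3. No bond breaks in the drawing, and the atoms of both triple bonds stay joined, now as ring bonds. The one group that is changed is the ring on C2. In the oxazol-2-yl member it is a five-membered ring with one oxygen and one nitrogen, attached through the carbon between them; in the 4-pyridyl member it is a six-membered ring with one nitrogen, attached through the carbon opposite that nitrogen. In both, the group stands directly on C2, an atom that gains a bond. Each product is a pyrazole, a five-membered ring running C2, C8, N4, N9, C3, with a hydrogen on N9 and the changed group on C2.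

Which barrier is the lower is said only for gaps over 1.0 kcal/mol; a barrier means, for both members, the height above the separated molecules; the level B3LYP-D3(BJ)/def2-SVP and the gas phase hold for every barrier here; each structure is optimised at B3LYP-D3(BJ)/def2-SVP, and the harmonic frequencies are computed on it at the same level; a zero-point-corrected energy holds the electronic energy and the zero-point energy of the harmonic vibrations.

In electronic energy the barrier is 2.4 kcal/mol for the oxazol-2-yl member and 6.2 kcal/mol for the 4-pyridyl member: the two lie 3.8 kcal/mol apart, and the oxazol-2-yl member has the lower barrier.

For the oxazol-2-yl member the barrier in the zero-point-corrected energy is 3.4 kcal/mol, for the 4-pyridyl member it is 7.2 kcal/mol; between the two lies a gap of 3.8 kcal/mol, the oxazol-2-yl member being the lower.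

From electronic energy to the zero-point-corrected energy the oxazol-2-yl member's barrier moves by +1.0 kcal/mol and the 4-pyridyl member's by +1.0 kcal/mol; the gap, the 4-pyridyl member's barrier less the oxazol-2-yl member's, stays at +3.8 kcal/mol: no move, to the tenth.

Across 35 counted pairs of 56 reactions in this class, a single barrier moves by a median of 0.7 kcal/mol, the gap of a pair by a median of 0.1 kcal/mol, signs left aside; eight of ten gaps keep within 0.2 kcal/mol; 20 of the pairs have a gap that is called in electronic energy: in the zero-point-corrected energy the order is kept in 20 of these, turned round in none and too close to call in none; this pair is among those counted.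

When a further pair of the class is taken up, the gap in the zero-point-corrected energy is estimated as the gap in electronic energy, plus or minus 0.2 kcal/mol in eight cases of ten; the barriers themselves move at least twice as far: 0.7 kcal/mol in the median against 0.1 kcal/mol; how true the harmonic treatment is lies outside these numbers.

Here the gap moves by 0.0 kcal/mol and so lies within the 0.2 kcal/mol that eight of ten keep; the pair's order holds: the oxazol-2-yl member has the lower barrier in electronic energy and in the zero-point-corrected energy.

How often such an estimate holds was counted on some computed cases of the class; for further cases it may hold less often.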